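Which bonds change in `C[CH:3]=[C:7]=O.C[C:6](N)=[O:9]>>C[C:6]1(N)[O:9][C:7](=O)[CH:3]1C`, and how far does the barrier of this step depend on the kind of calculation?

Start with the bonds that have to change: C6-C3 forms, O9-C7 forms, C3-C7 drops to a single bond and C6-O9 drops to a single bond. A class here gathers steps in which the same bonds change; in this step a carbon-carbon bond forms, a carbon-oxygen bond forms, a carbon-carbon double bond becomes a single bond and a carbon-oxygen double bond becomes a single bond; its fellow members are steps that start from two molecules, from a public data set, recomputed here. Membership goes by the changing bonds and by which of them share an atom, not by what else the molecules bear; the largest member has 10 non-hydrogen atoms.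

Now take the two molecules as drawn. One of them, `C[CH:3]=[C:7]=O`, is methylketene. Its C3 carries a methyl group and a hydrogen and is double-bonded to C7, and C7 has just two neighbours, C3 and an oxygen atom, each joined to it by a double bond. The other, `C[C:6](N)=[O:9]`, is acetamide. Its C6 is the carbonyl carbon, carrying a methyl group and an amino group, and O9 is the carbonyl oxygen. The new bonds join C6 to C3 and O9 to C7, and at the saddle point the reacting atoms form a ring of four atoms. The product is a lactone with a new four-membered ring that holds one oxygen atom. In it C6 bears the methyl group, the amino group, O9 and C3; C7 bears a carbonyl oxygen, O9 and C3; and C3 bears the methyl group, the hydrogen, C6 and C7.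

On geometries from B3LYP-D3(BJ)/def2-SVP throughout: electronic energies in the gas phase, with barriers from the separated molecules. +0.1 kcal/mol: by so much this step's barrier moves from M06-2X/def2-TZVP, 25.6 kcal/mol, to ωB97M-V/def2-TZVP, 25.7 kcal/mol. Over 193 steps of the class, computed alike, that change has a median of -1.5 kcal/mol; its middle eight tenths run from -2.3 kcal/mol to -0.9 kcal/mol: this step lies over the upper end of that span. With the median of the class added, the barrier at M06-2X/def2-TZVP met the one at ωB97M-V/def2-TZVP within 0.8 kcal/mol in eight of ten or more of the counted steps; the same sum and allowance serve for a next step computed alike. With nothing added this step's barriers at M06-2X/def2-TZVP and at ωB97M-V/def2-TZVP lie 0.1 kcal/mol apart; adding the median gives 24.1 kcal/mol and leaves 1.6 kcal/mol: outside the allowance; here the barrier at M06-2X/def2-TZVP taken as it is lies nearer than the sum. This step belongs to the 193 steps counted.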